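`FC(F)[C:8]#[N+:6][S-:4].C/[CH:3]=[N:2]/c1ccc([N+](=O)[O-])cc1`

Notes to self, atoms spelled out one at a time. C8 carries the difluoromethyl group and is bonded to N6, and N6 in turn is bonded to S4, the terminal atom of that chain. As drawn, N6 has the formal plus charge and S4 the formal minus charge. S4 carries nothing else. On the other partner, C3 carries a methyl group and one hydrogen and is double-bonded to N2, and N2 carries a phenyl ring with a nitro group para to N2. The difluoromethyl group sits right on one reacting carbon, the methyl group on the other, and the nitrophenyl ring on a reacting nitrogen.

Written out with labels, the step is `FC(F)[C:8]#[N+:6][S-:4].C/[CH:3]=[N:2]/c1ccc([N+](=O)[O-])cc1>>C[C@H:3]1[C:8](C(F)F)=[N:6][S:4][N:2]1c1ccc([N+](=O)[O-])cc1`.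

Reading across the arrow, two bonds form: C8-C3 and S4-N2. The new links join the ends of the two partners, carbon to carbon on one side and sulfur to nitrogen on the other. C3-N2 drops to a single bond. C8-N6 is drawn triple on the left of the arrow and double on the right. The product holds a five-membered ring with three heteroatoms in it. On that ring the difluoromethyl group stays on C8, the methyl group stays on C3, the nitrophenyl ring stays on N2, and S4 is bonded to both N6 and N2.

As drawn, from left to right, this step is a 1,3-dipolar cycloaddition of a nitrile sulfide to an imine. This way round is one of two ways in which these two partners could add; calculation alone does not settle which way such partners take in an experiment.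

Conventions for everything below: what follows is electronic energy at B3LYP-D3(BJ)/def2-SVP in the gas phase, with each barrier counted from the complex of the two partners, wherever nothing else is named. One more: the bond orders are of Wiberg's kind, in the IAO basis.

The atoms to watch along the path are C8 and C3 on one side, S4 and N2 on the other. Where does the transition state lie? The transition state is reached at 30% of the stretch of the path in which the bonds change. Now the pairs C8, C3 and S4, N2 at that point. 30% of the way along the stretch of the path in which the bonds change, the electronic energy at B3LYP-D3(BJ)/def2-SVP in the gas phase lies 13.7 kcal/mol above the complex of the two partners; C8-C3 measures 2.03 Å (bond order 0.39), S4-N2 measures 2.79 Å (0.22).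

How high is the barrier? The calculation gives a 13.7 kcal/mol barrier in electronic energy above the complex of the two partners at B3LYP-D3(BJ)/def2-SVP in the gas phase. Right beside it stands an 18.5 kcal/mol barrier in electronic energy above the complex of the two partners at ωB97M-V/def2-TZVP//B3LYP-D3(BJ)/def2-SVP in the gas phase.

How far have the two forming bonds come at the transition state? Early or late is judged here by the bond orders: on average the two forming bonds have come 33% of their way at the transition state (early under 40%, late over 60%), which makes it early; the place on the way, in per cent of the stretch, is a second measure. Along the path the bonds change in one stage.

Next stop, the same pairs: C8 with C3, S4 with N2. 74% of the way along the stretch of the path in which the bonds change, the electronic energy at B3LYP-D3(BJ)/def2-SVP in the gas phase lies 3.4 kcal/mol below the complex of the two partners; C8-C3 measures 1.55 Å (bond order 0.91), S4-N2 measures 2.35 Å (0.64). The path goes on beyond the point at 74% of that stretch: the energy there is still 24.4 kcal/mol above the minimum at the product end of the path. The step comes out with a -27.8 kcal/mol reaction energy in electronic energy between the minima at the two ends of the path at B3LYP-D3(BJ)/def2-SVP in the gas phase. On the same geometries the more reliable ωB97M-V/def2-TZVP gives this step a reaction energy of -37.8 kcal/mol.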